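`c1ccc([C@@H:8]([CH:9]=[CH2:6])[O:5][C:4]#[N:2])nc1`

Two bonds carry this step: N2-C6 forms and O5-C8 breaks. In `c1ccc([C@@H:8]([CH:9]=[CH2:6])[O:5][C:4]#[N:2])nc1` the oxygen O5 links C8 to the cyanate carbon C4, and C8 bears the vinyl group C9, C6. In `c1ccc(/[CH:8]=[CH:9]\[CH2:6][N:2]=[C:4]=[O:5])nc1` N2 sits on C6. Along with this, C4-O5 rises to a double bond, C8-C9 rises to a double bond, N2-C4 drops to a double bond, and C9-C6 drops to a single bond. At the transition state the reacting atoms form a ring of six atoms.

How high is the saddle point, and what does the answer depend on? A convention comes before any value: barriers are counted from the reactant at its lowest located minimum; unless something else is named they are given in electronic energy, in the gas phase, at ωB97M-V/def2-TZVP//B3LYP-D3(BJ)/def2-SVP.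

What does the bare electronic energy say? The saddle point stands at a barrier of 18.6 kcal/mol in electronic energy above the reactant at its lowest located minimum at ωB97M-V/def2-TZVP//B3LYP-D3(BJ)/def2-SVP in the gas phase.

What does zero-point energy do to it? The calculation finds a barrier of 17.8 kcal/mol in electronic energy with zero-point energy above the reactant at its lowest located minimum at ωB97M-V/def2-TZVP//B3LYP-D3(BJ)/def2-SVP in the gas phase.

What comes next in the ladder of energy kinds? The enthalpy of activation is the difference in heat content between the saddle point and the reactant, thermal terms included. Here going from electronic energy to enthalpy at B3LYP-D3(BJ)/def2-SVP in the gas phase lowers the barrier, counted from the reactant at its lowest located minimum, by 1.2 kcal/mol.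

And the free energy? The harmonic treatment leads to a barrier of 18.7 kcal/mol in free energy (harmonic, 1 atm) above the reactant at its lowest located minimum at ωB97M-V/def2-TZVP//B3LYP-D3(BJ)/def2-SVP in the gas phase.

Does the handling of the low modes matter? With them treated apart, the step has a barrier of 18.4 kcal/mol in free energy (low modes after Grimme, 1 atm) above the reactant at its lowest located minimum at ωB97M-V/def2-TZVP//B3LYP-D3(BJ)/def2-SVP in the gas phase.

Does the standard state matter? Computed for the other standard state, the result is a barrier of 18.4 kcal/mol in free energy (low modes after Grimme, 1 M) above the reactant at its lowest located minimum at ωB97M-V/def2-TZVP//B3LYP-D3(BJ)/def2-SVP in the gas phase.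

What do other levels make of the same geometries? Side by side, keeping the structures of the saddle point and of the minima on both sides as B3LYP-D3(BJ)/def2-SVP gave them, the barrier in electronic energy above the reactant at its lowest located minimum in the gas phase is 11.7 kcal/mol at B3LYP-D3(BJ)/def2-SVP, 20.8 kcal/mol at M06-2X/def2-TZVP, 15.8 kcal/mol at PBE0-D3(BJ)/def2-SVP, 17.1 kcal/mol at ωB97X-D/6-311+G(d,p) and 18.6 kcal/mol at ωB97M-V/def2-TZVP.

How do these stand against the geometry's own level? For one hybrid, in electronic energy in the gas phase, the change from B3LYP-D3(BJ)/def2-SVP to PBE0-D3(BJ)/def2-SVP//B3LYP-D3(BJ)/def2-SVP raises the barrier, counted from the reactant at its lowest located minimum, by 4.0 kcal/mol. For another functional, in electronic energy in the gas phase, the change from B3LYP-D3(BJ)/def2-SVP to ωB97X-D/6-311+G(d,p)//B3LYP-D3(BJ)/def2-SVP raises the barrier, counted from the reactant at its lowest located minimum, by 5.4 kcal/mol. For a third, in electronic energy in the gas phase, the change from B3LYP-D3(BJ)/def2-SVP to M06-2X/def2-TZVP//B3LYP-D3(BJ)/def2-SVP raises the barrier, counted from the reactant at its lowest located minimum, by 9.1 kcal/mol.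

What does a surrounding medium do? For toluene, going from the gas phase to the SMD (solvation model based on density) continuum model of toluene at B3LYP-D3(BJ)/def2-SVP, in electronic energy, lowers the barrier, counted from the reactant at its lowest located minimum, by 2.3 kcal/mol. For acetonitrile, going from the gas phase to the SMD (solvation model based on density) continuum model of acetonitrile at B3LYP-D3(BJ)/def2-SVP, in electronic energy, lowers the barrier, counted from the reactant at its lowest located minimum, by 3.9 kcal/mol.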